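How high is the barrier when the phenoxide attacks this substrate, and how close can someone come with the structures alone?

A forecaster working blind could see the structures, the bonds that change and what was being asked, and it could see no number from the calculation. Let us begin with what it had in front of it: `c1cc(Cn2[c:8]([Cl:4])nc3c(ncn3C)c2=O)c(Cl)cc1.[c:3]1([O-:7])ccccc1>>c1(c(cccc1)Cn1[c:8]([O:7][c:3]2ccccc2)nc2n(C)cnc2c1=O)Cl.[Cl-:4]`.

The step is an attack by an anion at an aromatic carbon that carries a halogen.

Take a moment to read the drawing. The substrate has a six-membered ring fused to a five-membered ring, with chlorine on C8 and a benzyl group bearing a second chlorine on the neighbouring ring nitrogen. The phenoxide carries its negative charge on O7, which is bonded to C3. Across the arrow, C8-O7 forms, C8-Cl4 breaks, and chloride appears on the right.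

Now for the forecaster's thinking. It reasoned that C8 would be a good site for attack between two ring nitrogens. It judged the phenoxide to be a soft and fairly weak nucleophile. The forecaster pictured the two partners held together by ion-dipole contacts. It argued that the barrier would have to pay for giving up much of that binding. It expected a further cost from the loss of aromatic character in the six-membered ring. At the saddle point, the forecaster expected C8-O7 to be clearly longer than a normal single bond. It expected C8-Cl4 to be stretched as well. It reasoned that the ring would let charge build up before chloride departs.

Let us turn to the calculation.

The geometries and energies were computed with OrbMol v2, which is a neural network potential. Please keep in mind that counting starts at the complex of the two partners, with gas-phase electronic energy, if nothing else is said.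

We can now ask how high the step climbs. The computation yields a 10.5 kcal/mol barrier. The blind forecast of 17.0 kcal/mol for the barrier lies 6.5 kcal/mol over the calculated value. For the step as a whole, the energy comes out as a -23.5 kcal/mol reaction energy, between the minima at either end, with the products still together as one complex. The barrier comes from one initial conformer.

Next, the bond being made. The optimised structures have a C8-O7 separation of 1.34 Å at the path's end and C8-O7 at 1.82 Å in the transition structure. The forecast of 1.85 Å for C8-O7 is 0.03 Å longer than the calculated value.

Lengths give one view of the saddle point, and bond orders give another. Charges and Wiberg bond orders are those of GFN2-xTB. Three bonds are worth asking about here: C8-O7, C8-Cl4 and C3-O7, the link from O7 into the phenoxide's own ring. The saddle point shows a C8-O7 bond order of 0.45 in the transition structure and a C8-Cl4 bond order of 0.91, alongside a C3-O7 bond order of 1.19.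

And the carbon-chlorine bond that has to go? Here the computed geometries show a C8-Cl4 separation of 1.73 Å at the reactant end and C8-Cl4 at 1.78 Å in the transition structure. The guess of 2.05 Å for C8-Cl4 is 0.27 Å longer than the calculated value. The potential was fitted to ωB97M-V in def2-TZVPD. To match DFT on steps of this kind, the energy of the saddle point was lowered by three tenths of a kcal/mol.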